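`COC(=O)[N:1]=[N+:4]=[N-:3].C[C:8]#[C:5]C(F)(F)F`

Two bonds to make, N1-C8 and N3-C5, and none to break, in this reaction as drawn: `COC(=O)[N:1]=[N+:4]=[N-:3].C[C:8]#[C:5]C(F)(F)F>>COC(=O)[n:1]1[n:4][n:3][c:5](C(F)(F)F)[c:8]1C`. As drawn, from left to right, this step is a 1,3-dipolar cycloaddition of an azide to an alkyne.

I read the azide from end to end. N1 carries the ester group. N4 is the middle nitrogen, bonded to N1 and N3, and it has the formal positive charge as drawn. N3 is the terminal nitrogen, and it has the formal negative charge. So N1 and N3 are the two ends of the azide chain.

Now the alkyne. C8 carries the methyl group. C5 carries the trifluoromethyl group. C8 and C5 are joined by a triple bond as drawn. The labels fix the pairing, so I commit to it: N1 meets the carbon with the methyl group, and N3 meets the carbon with the trifluoromethyl group.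

The product holds a ring of five atoms. Three come from the azide and two from the alkyne. I trace it once: N1, N4, N3, C5, C8, and back to N1. The ester group stays on N1, the methyl group on C8, the trifluoromethyl group on C5. That is my map of the atoms.

What I still lack are heights and distances, and those come from the calculation. I walk the path from the reactant end. The level is B3LYP-D3(BJ)/def2-SVP in the gas phase, the energies are given in electronic energy and a barrier is counted from the complex of the two partners, unless something else is named. The bond orders are of Wiberg's kind, in the IAO basis.

I start with N1 and C8, then N3 and C5. 26% into the stretch of the path in which the bonds change, the electronic energy at B3LYP-D3(BJ)/def2-SVP in the gas phase stands at 21.9 kcal/mol above the complex of the two partners; N1-C8 is 2.29 Å long (bond order 0.19), N3-C5 is 2.23 Å long (0.23).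

Where does the transition state lie? The transition state comes at 31% of the stretch of the path in which the bonds change.

How high does it stand? The calculation gives a barrier of 22.1 kcal/mol at B3LYP-D3(BJ)/def2-SVP in the gas phase, in electronic energy, above the complex of the two partners. Beside it stands a barrier of 25.2 kcal/mol at ωB97M-V/def2-TZVP//B3LYP-D3(BJ)/def2-SVP in the gas phase, in electronic energy, above the complex of the two partners.

How far have the two forming bonds come in bond order at that saddle point? The two forming bonds have made 21% of their change in bond order at the transition state, on average: by that measure (under 40% early, over 60% late) it is early; where it lies on the way, in per cent of the stretch, is another measure.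

Now I go on to N1-C8 and N3-C5 on the other side of the barrier. 99% into the stretch of the path in which the bonds change, the electronic energy at B3LYP-D3(BJ)/def2-SVP in the gas phase stands at 35.2 kcal/mol below the complex of the two partners; N1-C8 is 1.50 Å long (bond order 1.11), N3-C5 is 1.40 Å long (1.22).

The path goes on beyond the point at 99% of that stretch: the energy there is still 24.8 kcal/mol above the minimum at the product end of the path. The step comes with a reaction energy of -60.0 kcal/mol at B3LYP-D3(BJ)/def2-SVP in the gas phase, in electronic energy, between the minima at the two ends of the path.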